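At the reactant end of the path, before any bond has started to change, the two partners are separate molecules, and the step as drawn is `O=c1o[cH:4][cH:5][cH:9][cH:6]1.CC(C)[C:7](C)=[CH2:3]>>CC(C)[C@:7]1(C)[C@H:6]2C(=O)O[C@H:4]([CH:5]=[CH:9]2)[CH2:3]1`. The step drawn here, read from left to right, is a Diels-Alder reaction of a 2-pyrone with an alkene.

The pyrone `O=c1o[cH:4][cH:5][cH:9][cH:6]1` is a ring of six atoms: the carbonyl carbon, the ring oxygen, then C4, C5, C9 and C6 in turn, with C6 closing back onto the carbonyl carbon. Each of these four ring carbons carries one hydrogen. They make up the diene, drawn with double bonds at C5-C4 and C6-C9, joined through the single bond C9-C5. The two ends of this diene have different neighbours. C4 is bonded to the ring oxygen, and C6 is bonded to the carbonyl carbon of the same ester group. The alkene `CC(C)[C:7](C)=[CH2:3]` has its double bond at C7-C3. C3 is a methylene end with two hydrogens, and C7 bears a methyl group and an isopropyl group.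

Two bonds form, each between an end of the diene and an end of the alkene. C6-C7 joins the carbon next to the carbonyl group to the alkene carbon with the two alkyl groups. C4-C3 joins the carbon next to the ring oxygen to the methylene end. C7-C3 drops to a single bond. C5-C4 and C6-C9 each drop to a single bond as well, and C9-C5 rises to a double bond. C5 and C9 take on no new neighbour and keep one hydrogen each.

The product `CC(C)[C@:7]1(C)[C@H:6]2C(=O)O[C@H:4]([CH:5]=[CH:9]2)[CH2:3]1` is bicyclic. C4 and C6 are its bridgeheads, each with one hydrogen, and three bridges of two atoms link them. The ester bridge holds the ring oxygen, on C4, and the carbonyl carbon, on C6. The alkene bridge holds C5 and C9. The third bridge holds C3, now a methylene group between C4 and C7, and C7 itself. C7 now has four carbon neighbours: C3, C6, the methyl carbon and the isopropyl carbon. The product as drawn has a defined configuration at C4, C6 and C7.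

At B3LYP-D3(BJ)/def2-SVP in the gas phase: electronic energies, counted from the complex of the two partners; a bond's progress is the share made of its change in Wiberg bond order between the path's two ends. The step has a barrier of 23.3 kcal/mol and a reaction energy of -17.4 kcal/mol. The saddle point has C6-C7 at 2.55 Å (bond order 0.26) and C4-C3 at 2.00 Å (bond order 0.50). 39%: so far, on the mean, the two forming bonds have come at the saddle point; over 181 steps of the class, computed alike, the median is 40%, and the middle eight tenths run from 37% to 43%: this step lies inside that span. Up to a reaction energy of -14.4 kcal/mol, their median, these steps make up the more downhill half, with saddle points at a median of 40%; the other half at 41%: within a point of each other: in this class the two halves do not part; this step is of the more downhill half. Three classes, computed alike and ordered by their median reaction energies, each with that median and, behind it, the median of how far the bonds have come at its saddle points: a 1,3-dipolar cycloaddition of a nitrone to an alkyne, 258 steps: -43.2 kcal/mol, 31%; this step's class, 181 steps: -14.4 kcal/mol, 40%; a 1,3-borotropic shift of an allylboron compound, 155 steps: +4.5 kcal/mol, 54%. In this step's class the bonds have come within 3 points of the class's median in eight of ten or more of the steps: so much to allow for on a next step of the class. B3LYP-D3(BJ)/def2-SVP puts this step's reaction energy too high: on the same geometries ωB97M-V/def2-TZVP gives -24.5 kcal/mol. At ωB97M-V/def2-TZVP the median reaction energy for this step's class would be about -21 kcal/mol in place of -14.4 kcal/mol.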